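`CCC=[C:2]=[O:1].C[C:5](Cl)=[C:4]=O`

C5 carries a methyl group and a chlorine and sits next to C4, the central carbon of its ketene, which bears that ketene's oxygen. C2 is the central carbon of the other ketene, double-bonded to O1 and to a carbon that carries an ethyl group. The step as drawn: `CCC=[C:2]=[O:1].C[C:5](Cl)=[C:4]=O>>CC/C=[C:2]1/[O:1][C:4](=O)[C@:5]1(C)Cl`. The step drawn here, read from left to right, is a [2+2] cycloaddition of two ketenes to a 4-alkylidene beta-lactone (the diketene type).

Reading the labels, C5-C2 forms and C4-O1 forms. C5-C4 drops to a single bond, and C2-O1 drops to a single bond. C4 keeps its own oxygen as the carbonyl of the product. The product as drawn holds a four-membered ring of three carbons and one oxygen, with the methyl group and the chlorine both on one ring carbon.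

From these structures the forecaster reasoned that the chlorine would make C4 the more electrophilic central carbon. It expected O1 to reach toward C4 while the C5-C2 bond closed late. The forecaster argued that such a twisted approach would avoid the symmetry problems of this ring closure. It expected the loss of two pi bonds to work against this. The forecaster reasoned that ketenes would sit high enough in energy to make the step clearly downhill. It expected the new ring and the weak lactone carbon-oxygen bond to take back a good part of that gain.

How high is the climb, then? Unless something else is named, an energy here is an electronic energy at ωB97M-V/def2-TZVP on geometries from B3LYP-D3(BJ)/def2-SVP in the gas phase, and a barrier is counted from the separated molecules. For this saddle point the calculation gives a barrier of 21.7 kcal/mol in electronic energy above the separated molecules at ωB97M-V/def2-TZVP//B3LYP-D3(BJ)/def2-SVP in the gas phase. On the height of that climb, the blind forecast of 27.0 kcal/mol for the barrier in electronic energy above the separated molecules at ωB97M-V/def2-TZVP//B3LYP-D3(BJ)/def2-SVP in the gas phase was 5.3 kcal/mol too high.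

That count begins with the two ketenes apart. The path itself starts elsewhere, and this second start gives its own number for one and the same saddle point. Here the calculation has a barrier of 26.3 kcal/mol in electronic energy above the complex of the two partners at ωB97M-V/def2-TZVP//B3LYP-D3(BJ)/def2-SVP in the gas phase. The distance between the two starting points can also be read with the method used for the geometries. Counted from the complex of the two partners the barrier in electronic energy at B3LYP-D3(BJ)/def2-SVP in the gas phase is 6.8 kcal/mol higher than counted from the separated molecules. One caution: in a basis of this size each partner borrows the other's basis functions once the two are close, which lowers the complex and the transition state by a few kcal/mol against the separated molecules (basis-set superposition).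

Next question: what happens to the number if the structures stay and the method changes? Keeping the structures of the saddle point and of the minima on both sides as B3LYP-D3(BJ)/def2-SVP gave them, the barrier in electronic energy above the separated molecules in the gas phase is 18.3 kcal/mol at B3LYP-D3(BJ)/def2-SVP, 22.4 kcal/mol at M06-2X/6-311+G(d,p), 23.5 kcal/mol at M06-2X/def2-TZVP, 19.3 kcal/mol at PBE0-D3(BJ)/def2-TZVP and 21.7 kcal/mol at ωB97M-V/def2-TZVP. Each entry of that row can be set against the first one. Taking them in turn, set against B3LYP-D3(BJ)/def2-SVP, M06-2X/6-311+G(d,p)//B3LYP-D3(BJ)/def2-SVP raises the barrier, counted from the separated molecules, by 4.1 kcal/mol, both in electronic energy in the gas phase. With the next entry, set against B3LYP-D3(BJ)/def2-SVP, M06-2X/def2-TZVP//B3LYP-D3(BJ)/def2-SVP raises the barrier, counted from the separated molecules, by 5.2 kcal/mol, both in electronic energy in the gas phase. And for the remaining one, set against B3LYP-D3(BJ)/def2-SVP, PBE0-D3(BJ)/def2-TZVP//B3LYP-D3(BJ)/def2-SVP moves the barrier, counted from the separated molecules, by 1.0 kcal/mol, which counts as about the same, both in electronic energy in the gas phase.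

That leaves where the step leads once the saddle point is passed. The step ends with a reaction energy in electronic energy between the separate, relaxed molecules of the two sides at ωB97M-V/def2-TZVP//B3LYP-D3(BJ)/def2-SVP in the gas phase that comes to -36.2 kcal/mol. The blind forecast of -23.0 kcal/mol for the reaction energy in electronic energy between the separate, relaxed molecules of the two sides at ωB97M-V/def2-TZVP//B3LYP-D3(BJ)/def2-SVP in the gas phase was 13.2 kcal/mol too high. Along the path itself, the computed figure is a reaction energy in electronic energy between the minima at the two ends of the path at ωB97M-V/def2-TZVP//B3LYP-D3(BJ)/def2-SVP in the gas phase that comes to -31.7 kcal/mol. Beside it stands a reaction energy in electronic energy between the minima at the two ends of the path at B3LYP-D3(BJ)/def2-SVP in the gas phase that comes to -29.3 kcal/mol.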